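`CC[C:8]#[N+:4][O-:7].COC(=O)[C:6](CO)=[CH2:2]`

Seeing the two structures side by side, the forecaster thought of a cycloaddition in which a three-atom unit meets a double bond and a ring closes. We can draw what it had in front of it. One molecule carries the chain C8, N4, O7, with a formal positive charge on N4 and a formal negative charge on O7, and an ethyl group on C8. The other carries the double bond C2-C6. C2 is a plain methylene end, while C6 bears the ester group and the hydroxymethyl group. To fix our names: partner A is `CC[C:8]#[N+:4][O-:7]`, which bears N4, O7 and C8, and partner B is `[CH2:2]=[C:6](CO)C(=O)OC`, which bears C2 and C6. In the product C8-C2 is a new bond, O7-C6 is a new bond, and the ring as drawn has five members.

Let us follow the reasoning from there. The forecaster reasoned that the ester group would pull electron density out of the alkene, and that this should make the addition quicker. It expected the hydroxymethyl group on C6 to get in the way of O7 somewhat, which should cost a small penalty. The barrier was therefore expected to be that of an activated alkene meeting such a dipole, counted from the bound pair. The forecaster argued that the carbon end of the dipole would overlap best with the unsubstituted methylene end. It thought that the oxygen end would overlap more weakly with the quaternary carbon, so its contact should be the longer of the two. The forecaster also judged that trading a triple bond and a pi bond for two sigma bonds should release a great deal of energy. The saddle point should then come early, with both forming distances still long.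

Now we turn to the optimised saddle point, where the reacting atoms form a ring of five atoms, with the ester carbonyl group s-trans to the reacting double bond. We begin with the carbon-carbon contact, and the geometry has C8-C2 at 2.14 Å at the transition state. The forecast of 2.20 Å for C8-C2 came out 0.06 Å too long, which counts as a hit. At the product end of the path this bond settles as C8-C2 at 1.51 Å at the product end of the path. Next we look at the oxygen contact, for which the same structure shows O7-C6 at 2.42 Å at the transition state. For this second distance, the forecast of 2.45 Å for O7-C6 came out 0.03 Å too long, which counts as a hit.

Lengths are one measure, and bond orders are another. A word on definitions before we use them: bond orders are Wiberg bond orders in the IAO basis and charges are IAO charges, at B3LYP-D3(BJ)/def2-SVP. By that measure, C8-C2 has made 33% of its change in bond order at the transition state, and O7-C6 has made 19% of its change in bond order. We also note that on average the two forming bonds stand at 26% of their change in bond order. On the question of where the saddle point lies along the path, the blind forecast that the transition state would be early holds: the saddle point is early.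

What remains on the board is the energy. Our convention is this: energies are given in electronic energy at ωB97M-V/def2-TZVP//B3LYP-D3(BJ)/def2-SVP in the gas phase, unless something else is named, and a barrier is counted from the complex of the two partners. Between its two ends the path shows a reaction energy of -44.4 kcal/mol in electronic energy between the minima at the two ends of the path at ωB97M-V/def2-TZVP//B3LYP-D3(BJ)/def2-SVP in the gas phase. For the climb itself, the calculation finds a 15.1 kcal/mol barrier in electronic energy above the complex of the two partners at ωB97M-V/def2-TZVP//B3LYP-D3(BJ)/def2-SVP in the gas phase. The blind forecast of 14.5 kcal/mol for the barrier in electronic energy above the complex of the two partners at ωB97M-V/def2-TZVP//B3LYP-D3(BJ)/def2-SVP in the gas phase came out 0.6 kcal/mol too low, which counts as a hit.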